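`C/[CH:8]=[N:7]/[C@:1](C)(O)[NH:2]C`

Note to self: at the saddle point the bonds change inside a ring of four atoms, C1, N2, C8 and N7. The step as drawn is `C/[CH:8]=[N:7]/[C@:1](C)(O)[NH:2]C>>C[C@@H:8](/[N:7]=[C:1](/C)O)[NH:2]C`.

Read the left side atom by atom. C1 carries a methyl group, a hydroxyl group, N7 and N2, and N2 carries a hydrogen and a methyl group of its own. N7 is double-bonded to C8, which holds a methyl group and a hydrogen. Now the right side. N2 is attached to C8, C1 has lost it, and the double bond runs from N7 to C1. So N2-C8 forms and C1-N2 breaks. C8-N7 drops to a single bond, and C1-N7 rises to a double bond. The hydroxyl group stays on C1, and N7 stays bonded to both carbons. In short, the methylamino group hops across N7 from one carbon to the other.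

Open questions for this step: how high is the saddle point above the reactant end, what does the whole shift release or cost, and how far do those numbers differ from level to level?

The saddle point and the minima on both sides were optimised at B3LYP-D3(BJ)/def2-SVP, and each other level below is a single point on those geometries. What follows is electronic energy at B3LYP-D3(BJ)/def2-SVP in the gas phase wherever nothing else is named, with each barrier counted from the minimum at the reactant end of the path. For the hop across N7, the calculation gives a barrier in electronic energy above the minimum at the reactant end of the path at B3LYP-D3(BJ)/def2-SVP in the gas phase that comes to 51.1 kcal/mol. The whole shift comes out with a reaction energy of -11.2 kcal/mol in electronic energy between the minima at the two ends of the path at B3LYP-D3(BJ)/def2-SVP in the gas phase.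

Next is the level with the dispersion term left off, and its single point gives a barrier in electronic energy above the minimum at the reactant end of the path at B3LYP/def2-SVP//B3LYP-D3(BJ)/def2-SVP in the gas phase that comes to 51.6 kcal/mol. For the whole shift, the same single point has a reaction energy of -11.4 kcal/mol in electronic energy between the minima at the two ends of the path at B3LYP/def2-SVP//B3LYP-D3(BJ)/def2-SVP in the gas phase. At B3LYP-D3(BJ)/def2-SVP, in electronic energy, the D3(BJ) dispersion term moves the barrier, counted from the minimum at the reactant end of the path, by 0.5 kcal/mol, which counts as about the same.

The remaining level is again a single point on the optimised geometries, and for the hop it yields a barrier in electronic energy above the minimum at the reactant end of the path at ωB97M-V/def2-TZVP//B3LYP-D3(BJ)/def2-SVP in the gas phase that comes to 50.1 kcal/mol. The whole shift there carries a reaction energy of -8.1 kcal/mol in electronic energy between the minima at the two ends of the path at ωB97M-V/def2-TZVP//B3LYP-D3(BJ)/def2-SVP in the gas phase. Set against B3LYP-D3(BJ)/def2-SVP, ωB97M-V/def2-TZVP//B3LYP-D3(BJ)/def2-SVP moves the barrier, counted from the minimum at the reactant end of the path, by 1.0 kcal/mol, which counts as about the same, both in electronic energy in the gas phase.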